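The forecaster pictured a ring and a carbonyl group coming together: `CO[c:1]1[cH:5][cH:8]o[cH:4]1.Fc1ccccc1C[CH:7]=[O:6]>>CO[C:1]1=[CH:5][C@H:8]2O[C@@H:4]1[C@@H:7](Cc1ccccc1F)[O:6]2`. As drawn, from left to right, this step is a hetero-Diels-Alder reaction of a diene with a heterodienophile. Partner A is `CO[c:1]1[cH:5][cH:8]o[cH:4]1`, which bears C1, C4, C5 and C8, and partner B is `[O:6]=[CH:7]Cc1ccccc1F`, which bears O6 and C7.

Read off the drawing, partner A is a five-membered ring with one oxygen, and the methoxy group stands on C1. C4 and C8 are the two ring carbons joined to that oxygen, C5 lies between C1 and C8, and C4 is bonded directly to C1. Partner B carries its carbonyl group as C7 and O6, with a methylene group between C7 and the fluorinated benzene ring. Two bonds form, C4-C7 and C8-O6. C1-C5 rises to a double bond in the product, while C4-C1, C5-C8 and C7-O6 each drop to a single bond. The ring oxygen stays bonded to C4 and C8 and ends up as a bridge across the new six-membered ring of C4, C1, C5, C8, O6 and C7.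

The forecaster reasoned that partner A should resist this use of its ring. The forecaster judged the aldehyde to be a weak reaction partner with no catalyst present. The forecaster argued that two molecules becoming one should lose freedom of motion as well. It reasoned that all of these costs should go into the barrier. The forecaster thought that the methoxy group on C1 should push electron density toward C4. It reasoned that C4 would then be the nucleophilic end and should attack the electrophilic carbonyl carbon C7. The forecaster expected O6 to be the less reactive atom and to close onto C8 at a later stage. It expected C4-C7 to be the shorter of the two forming bonds at the transition state and C8-O6 the longer. The forecaster concluded that one bond ahead of the other, with the furan ring partly given up, would still make a central transition state.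

The calculation locates a saddle point with a single imaginary frequency of 445i cm-1. On the carbon-carbon side, the optimised structure has C4-C7 measuring 1.84 Å at the transition state. The forecast of 2.05 Å for C4-C7 was 0.21 Å too long. Across the other gap, the same structure has C8-O6 measuring 2.07 Å. The forecast of 2.45 Å for C8-O6 was 0.38 Å too long. The path ends with C4-C7 measuring 1.57 Å at the product end of the path and C8-O6 measuring 1.45 Å.

How far have the forming bonds come at the saddle point? Here the charges are IAO charges and the bond orders are of Wiberg's kind, in the IAO basis, at B3LYP-D3(BJ)/def2-SVP. The saddle point carries a C4-C7 bond order of 0.61 at the transition state and a C8-O6 bond order of 0.33. C4-C7 has covered 66% of the way to its product bond order, and C8-O6 has covered 36% of the way to its product bond order. The two forming bonds have made 51% of their change in bond order on average. The blind forecast that the transition state would be central holds: the saddle point is central. At the transition state, C4-C7 is further along than C8-O6, and along the path the bonds change in one stage. The ring of partner A is changing too, with a C1-C5 bond order of 1.47 at the transition state, a C4-C1 bond order of 1.14 and a C5-C8 bond order of 1.29. The old carbonyl bond shows a C7-O6 bond order of 1.35.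

Charge passes between the partners: partner A has given up 0.33 e of charge at the transition state, and partner B has taken up 0.33 e of charge at the transition state. On the orbitals, the gap from the HOMO of partner B to the LUMO of partner A at B3LYP-D3(BJ)/def2-SVP, 7.2 eV, is larger than the gap from the HOMO of partner A to the LUMO of partner B at B3LYP-D3(BJ)/def2-SVP, 4.8 eV.

What does all this cost? Unless the sentence names something else, read every energy as free energy (harmonic, 1 M) at PBE0-D3(BJ)/def2-TZVP on geometries from B3LYP-D3(BJ)/def2-SVP in the gas phase and every barrier as measured from the separated molecules. Each partner pays for its new shape, and the electronic distortion energy of partner B at B3LYP-D3(BJ)/def2-SVP in the gas phase, 22.8 kcal/mol, is smaller than that of partner A, 27.6 kcal/mol. Against that stands an electronic interaction energy of -35.3 kcal/mol between the two distorted partners at the transition state at B3LYP-D3(BJ)/def2-SVP in the gas phase. The step as a whole carries a reaction energy of 11.1 kcal/mol in free energy (harmonic, 1 M) between the separate, relaxed molecules of the two sides at PBE0-D3(BJ)/def2-TZVP//B3LYP-D3(BJ)/def2-SVP in the gas phase. The climb in the calculation appears as a 15.2 kcal/mol barrier in electronic energy above the separated molecules at B3LYP-D3(BJ)/def2-SVP in the gas phase. In free energy the climb comes out as a 29.6 kcal/mol barrier in free energy (harmonic, 1 M) above the separated molecules at PBE0-D3(BJ)/def2-TZVP//B3LYP-D3(BJ)/def2-SVP in the gas phase. The blind forecast of 33.0 kcal/mol for the barrier in free energy (harmonic, 1 M) above the separated molecules at PBE0-D3(BJ)/def2-TZVP//B3LYP-D3(BJ)/def2-SVP in the gas phase was 3.4 kcal/mol too high.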